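`COC(=O)[C@:9]12[C@H](F)C[C@H:5]([CH:3]=[CH:1]1)[O:6][C:7]2=O`

We have two bonds to break on this board, C9-C7 and C5-O6, and the step is this one: `COC(=O)[C@:9]12[C@H](F)C[C@H:5]([CH:3]=[CH:1]1)[O:6][C:7]2=O>>COC(=O)[C:9]1=[CH:1][CH:3]=[CH:5]C[C@H]1F.O=[C:7]=[O:6]`. No pair of atoms that starts apart ends up bonded. Let us read the reactant slowly. It has a six-membered carbon ring, and a lactone unit of O6 and C7 bridges that ring between C9 and C5. C9 bears the ester group and is bonded to C1, to C7 and to the carbon that carries the fluorine. The step drawn here, read from left to right, is a retro-Diels-Alder loss of carbon dioxide from the bicyclic adduct of a 2-pyrone and an alkene.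

Once C9-C7 and C5-O6 are gone, the O6 and C7 unit leaves as carbon dioxide, and O6-C7 rises to a double bond. In the six-membered ring that stays, C9-C1 and C3-C5 each rise to a double bond, and C1-C3 drops to a single bond.

We take the saddle point and the minima on both sides as optimised at B3LYP-D3(BJ)/def2-SVP. The saddle point has the s-cis shape: the non-reacting carbonyl group on C9 has its oxygen on the same side of its bond to C9 as the forming double bond C9-C1. Every other level is a single point on those geometries. How high is the barrier, then, and how far apart do the levels put it? And what of the energy between the two sides?

For the energies, unless something else is named, barriers are counted from the reactant at its lowest located minimum and given in electronic energy, in the gas phase, at B3LYP-D3(BJ)/def2-SVP. The calculation starts us off with a 27.6 kcal/mol barrier above the reactant at its lowest located minimum, in electronic energy at B3LYP-D3(BJ)/def2-SVP in the gas phase. Now we change the basis set and keep the functional, which brings a 25.2 kcal/mol barrier above the reactant at its lowest located minimum, in electronic energy at B3LYP-D3(BJ)/def2-TZVP//B3LYP-D3(BJ)/def2-SVP in the gas phase. Then we return to the original basis set and change the functional, and that single point brings a 34.6 kcal/mol barrier above the reactant at its lowest located minimum, in electronic energy at ωB97X-D/def2-SVP//B3LYP-D3(BJ)/def2-SVP in the gas phase.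

Now the two sides of the step, in the same order. The bicyclic reactant and its two products are separated by a reaction energy that comes to -9.0 kcal/mol between the separate, relaxed molecules of the two sides, in electronic energy at B3LYP-D3(BJ)/def2-SVP in the gas phase. The change of basis set brings a reaction energy that comes to -16.9 kcal/mol between the separate, relaxed molecules of the two sides, in electronic energy at B3LYP-D3(BJ)/def2-TZVP//B3LYP-D3(BJ)/def2-SVP in the gas phase. The change of functional brings a reaction energy that comes to -5.1 kcal/mol between the separate, relaxed molecules of the two sides, in electronic energy at ωB97X-D/def2-SVP//B3LYP-D3(BJ)/def2-SVP in the gas phase.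

Back at the board, we write the barriers as differences from the geometry's own level. Set against B3LYP-D3(BJ)/def2-SVP, B3LYP-D3(BJ)/def2-TZVP//B3LYP-D3(BJ)/def2-SVP lowers the barrier, counted from the reactant at its lowest located minimum, by 2.4 kcal/mol; both barriers are in electronic energy in the gas phase. We take the other single point next. Set against B3LYP-D3(BJ)/def2-SVP, ωB97X-D/def2-SVP//B3LYP-D3(BJ)/def2-SVP raises the barrier, counted from the reactant at its lowest located minimum, by 7.0 kcal/mol; both barriers are in electronic energy in the gas phase. Outside that comparison, ωB97M-V/def2-TZVP, which benchmarks usually find more accurate, gives this step a barrier of 34.1 kcal/mol and a reaction energy of -7.1 kcal/mol on the same geometries.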